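In `C/[N+:2]([CH2-:5])=[CH:1]\C#N` the reacting carbons C1 and C5 both sit on the positively charged nitrogen N2, which also carries a methyl group. C1 bears a cyano group and one hydrogen, and C5 is a methylene end with the formal negative charge. In `C1CC1[CH:7]=[CH2:6]` the alkene carbon C7 carries a cyclopropyl ring, while C6 is an unsubstituted methylene end. The product `C[N:2]1[CH2:5][C@H:7](C2CC2)[CH2:6][C@H:1]1C#N` shows what must happen. C1-C6 forms and C5-C7 forms, and C6-C7 and C1-N2 each drop to a single bond. The new ring of the drawn product has five members and holds the cyano and cyclopropyl groups on two of its carbons. The saddle point located for this step has the exo shape.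

How high is this saddle point, and how does the answer depend on the kind of energy that is quoted? A convention comes first: energies are given in electronic energy at ωB97M-V/def2-TZVP//B3LYP-D3(BJ)/def2-SVP in the gas phase, unless something else is named, and a barrier is counted from the separated molecules. On that footing the calculation finds a 3.0 kcal/mol barrier in electronic energy above the separated molecules at ωB97M-V/def2-TZVP//B3LYP-D3(BJ)/def2-SVP in the gas phase. With the vibrational ground state included, the same saddle point stands as a 4.6 kcal/mol barrier in electronic energy with zero-point energy above the separated molecules at ωB97M-V/def2-TZVP//B3LYP-D3(BJ)/def2-SVP in the gas phase. The enthalpy of activation is the difference in heat content between the transition state and the reactants, thermal energy and the pressure-volume term included. For this step it comes out as a 4.0 kcal/mol barrier in enthalpy above the separated molecules at ωB97M-V/def2-TZVP//B3LYP-D3(BJ)/def2-SVP in the gas phase.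

What does the step to free energy do? In the harmonic treatment, going from electronic energy to free energy (harmonic, 1 atm) at B3LYP-D3(BJ)/def2-SVP in the gas phase raises the barrier, counted from the separated molecules, by 14.1 kcal/mol. The resulting figure is a 17.2 kcal/mol barrier in free energy (harmonic, 1 atm) above the separated molecules at ωB97M-V/def2-TZVP//B3LYP-D3(BJ)/def2-SVP in the gas phase. Changing only the standard state leads to a 15.3 kcal/mol barrier in free energy (harmonic, 1 M) above the separated molecules at ωB97M-V/def2-TZVP//B3LYP-D3(BJ)/def2-SVP in the gas phase. Which value appears when the low vibrational modes are handled after Grimme? At the one-molar standard state the computed result is a 15.9 kcal/mol barrier in free energy (low modes after Grimme, 1 M) above the separated molecules at ωB97M-V/def2-TZVP//B3LYP-D3(BJ)/def2-SVP in the gas phase. At the one-atmosphere standard state the same treatment yields a 17.8 kcal/mol barrier in free energy (low modes after Grimme, 1 atm) above the separated molecules at ωB97M-V/def2-TZVP//B3LYP-D3(BJ)/def2-SVP in the gas phase.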